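`CC(=O)N(C)[C:5](/[CH:9]=[N:6]/C)=[N+:2]=[N-:4]`

As drawn, C5 carries the diazo group and an amide nitrogen that bears a methyl group and an acetyl group; its neighbour C9 carries one hydrogen and is double-bonded to N6, which bears a methyl group: `CC(=O)N(C)[C:5](/[CH:9]=[N:6]/C)=[N+:2]=[N-:4]>>CC(=O)N(C)[c:5]1[cH:9][n:6](C)[n:4][n:2]1`. As drawn, from left to right, this step is a ring closure of an alpha-diazoimine to a 1,2,3-triazole.

On the left stands an open chain. N2 is the inner nitrogen of the diazo group, attached to C5 and formally positive, while N4 is the terminal nitrogen, formally negative and attached to N2 alone. On the right stands a neutral triazole, a five-membered ring of two carbons and three nitrogens in a row. Its ring runs C5, C9, N6, N4, N2 and back to C5. One bond is new on the product side: N6-N4 forms, joining the imine nitrogen to the terminal nitrogen of the diazo group and closing the ring. None of the connections of the reactant is gone. In the drawing, N6-C9 and C5-N2 drop to single bonds and C9-C5 rises to a double bond. The formal charges on N2 and N4 are absent from the product, and N6, a neutral imine nitrogen in the reactant, is a ring nitrogen with three neighbours: C9, N4 and its methyl group.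

All energies are electronic energies in the gas phase; each reaction energy is taken between the reactant and the product, each at its lowest located minimum; only the level of the energy changes: the geometries are those of B3LYP-D3(BJ)/def2-SVP. From B3LYP-D3(BJ)/def2-SVP to B3LYP-D3(BJ)/def2-TZVP this step's reaction energy goes from -28.1 kcal/mol to -25.2 kcal/mol: a shift of +2.9 kcal/mol. Among the 92 steps counted for this class, the shift has a median of +2.3 kcal/mol, eight of ten from +1.9 kcal/mol to +2.8 kcal/mol; this step, one of those counted, lies over that span. On a further step of the class, the estimate of the reaction energy at B3LYP-D3(BJ)/def2-TZVP is the value at B3LYP-D3(BJ)/def2-SVP plus 2.3 kcal/mol, usually to within 0.5 kcal/mol, as far as that span reaches from the median; the margin is on the shift between the two levels alone, not on how accurate either level is. This step by the rule: -28.1 kcal/mol plus 2.3 kcal/mol comes to -25.8 kcal/mol, where B3LYP-D3(BJ)/def2-TZVP gives -25.2 kcal/mol, a gap of 0.6 kcal/mol, outside the margin.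

How often such an estimate holds was counted on some computed cases of the class; for further cases it may hold less often.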